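Here is the step on the board: `Clc1c(C)cc(cc1)OC[C@H]1[C@H](O)C[C@@H]2O[C@@H](c3o[cH:4][c:1](n3)C(=O)O)CC[C@H]12.[CH3:8]>>C(=O)(O)[C:1]1[C@H:4](OC([C@@H]2O[C@H]3C[C@H]([C@H](COc4ccc(Cl)c(c4)C)[C@H]3CC2)O)=N1)[CH3:8]`. Let us look at the reacting atoms in the substrate. C4 carries a hydrogen and is bonded to the ring oxygen. Its neighbour C1 carries the carboxylic acid group and is bonded to the ring nitrogen. The attacking partner is the methyl radical, C8, which carries three hydrogens. What happens here is an attack of a small carbon radical at a ring carbon of a five-membered aromatic ring. We draw one new bond, C4-C8, and we break none. C1-C4 falls to a single bond, and in the product the unpaired electron sits on C1, beside the acid group.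

What can we make of this from the structures alone? The forecaster reasoned that this ring was only weakly aromatic. It expected disrupting the ring to cost less than disrupting a benzene ring. The forecaster argued that the acid group and the ring nitrogen should both stabilize the radical at C1. It expected a clearly exothermic addition with a low electronic barrier. Bringing two separate species into one should add a free-energy cost on top of that barrier. The forecaster concluded that the transition state should be early, so the forming bond should be long.

Now we turn to the saddle point. The forming bond appears as C4-C8 at 2.30 Å at the saddle point, set beside C4-C8 measuring 1.52 Å at the product end. The blind forecast of 2.31 Å for C4-C8 at the saddle was 0.01 Å too long. For the ring bond we have a C1-C4 length of 1.35 Å at the path's start, C1-C4 at 1.37 Å in the transition state and C1-C4 at 1.50 Å in the path's last minimum.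

Next comes the question of height. For the energies, the scale is gas-phase free energy (298 K, 1 atm, low modes treated after Grimme), from the isolated molecules. The neural network potential OrbMol v2 yielded energies and structures. How high is the climb? The calculation shows a barrier that comes to 14.3 kcal/mol. The blind forecast of 14.5 kcal/mol for the barrier lay 0.2 kcal/mol too high. And where does the step finish? For the balance of the two sides we have a -22.0 kcal/mol reaction energy between the separate, relaxed molecules of both sides. The path began from one starting conformer. The potential approximates ωB97M-V in def2-TZVPD. To agree with DFT on similar steps, the energy of the separated reactants was raised by four tenths of a kcal/mol.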